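Let us stay at the board a moment and follow what a forecaster thought on seeing only the two drawings. The forecaster pictured a closure across the ring, with the two carbon ends of the conjugated chain joining. It reasoned that such a closure would be poorly suited to a smooth thermal path. The forecaster argued that the open ring should be stabilised by its conjugated chain, and that the hydroxyl group should add to this. The forecaster judged that the bicyclic product should lie well above the reactant in energy. From that energy difference it inferred that the transition state should be late, and that the new carbon-carbon contact should already be fairly short there. The barrier was guessed from the same two thoughts, namely that the closure would be disfavoured and that the product would be costly to make.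

Now we read the drawings ourselves. The reactant `O[C:5]1=[N:7][N:3]=[CH:2]C1` is a five-membered ring. C5 carries the hydroxyl group and is double-bonded to N7. N7 is joined to N3 by a single bond, and N3 is double-bonded to C2. One methylene carbon links C2 to C5. In the product `O[C:5]12C[CH:2]1[N:3]=[N:7]2` the C5-C2 bond forms. C5-N7 drops to a single bond, N7-N3 rises to a double bond, and C2-N3 drops to a single bond. The methylene carbon, C5 and C2 now make a three-membered ring, and C5, C2, N3 and N7 make a four-membered one.

How close do the two carbons come at the saddle point? The optimised structure has a C5-C2 distance of 1.80 Å at the transition state, and we can set it beside a C5-C2 distance of 1.50 Å at the product end of the path. On this length, the blind forecast of 2.05 Å for C5-C2 at the transition state was 0.25 Å too long.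

Next we ask how the electrons have moved, and for that we need a convention: charges are IAO charges and bond orders are Wiberg bond orders in the IAO basis, at B3LYP-D3(BJ)/def2-SVP. We find a C5-C2 bond order of 0.48 at the transition state and a C5-N7 bond order of 0.98. Around the nitrogen side we write down an N7-N3 bond order of 1.60 and a C2-N3 bond order of 1.24. The charges on the two carbons go on the board as pairs. C5 carries 0.34 e on C5 at the reactant end of the path and 0.42 e on C5 at the transition state. C2 carries -0.02 e on C2 at the reactant end of the path and -0.21 e on C2 at the transition state. As for the course of the path, the path has a single stage. For the new bond, C5-C2 stands at 49% of its change in bond order at the transition state. Where the saddle point sits along the way is our next question: the blind forecast that the transition state would be late does not hold: this is a central transition state.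

That leaves the energies, and we fix their meaning once: what follows is electronic energy at ωB97M-V/def2-TZVP on geometries from B3LYP-D3(BJ)/def2-SVP in the gas phase wherever nothing else is named, with each barrier counted from the minimum at the reactant end of the path. Between the two ends the calculation finds a reaction energy of 59.8 kcal/mol in electronic energy between the minima at the two ends of the path at ωB97M-V/def2-TZVP//B3LYP-D3(BJ)/def2-SVP in the gas phase. For the climb itself we have three functionals to write side by side: keeping the structures of the saddle point and of the minima on both sides as B3LYP-D3(BJ)/def2-SVP gave them, the barrier in electronic energy above the minimum at the reactant end of the path in the gas phase is 81.8 kcal/mol at B3LYP-D3(BJ)/def2-SVP, 80.7 kcal/mol at M06-2X/def2-TZVP and 80.4 kcal/mol at ωB97M-V/def2-TZVP. The blind forecast of 50.0 kcal/mol for the barrier in electronic energy above the minimum at the reactant end of the path at ωB97M-V/def2-TZVP//B3LYP-D3(BJ)/def2-SVP in the gas phase was 30.4 kcal/mol too low.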